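In `C[C:1](C)([NH:2][CH:7]=[C:8]=[NH:9])[CH3:4]>>[H]/[N:9]=[C:8](\[CH:7]=[NH+:2]/[C-:1](C)C)[CH3:4]`, the bond C4-C8 forms and the bond C1-C4 breaks. A carbon-carbon bond forms, a carbon-carbon bond breaks, a carbon-nitrogen single bond becomes a double bond and a carbon-carbon double bond becomes a single bond: this step and the other members of its class, steps that start from one molecule, taken from a public data set and computed anew, share this pattern of bonds. Membership goes by the changing bonds and by which of them share an atom, not by what else the molecule bears; the largest member has 9 non-hydrogen atoms. The reactant is one neutral open-chain molecule with a tert-butyl group on nitrogen. C1 is the quaternary carbon of that group: it bears three methyl groups, C4 among them, and N2. N2 carries one hydrogen and links C1 to C7. C7 bears one hydrogen and starts a cumulated unit of two double bonds, C7 to C8 and C8 to N9, a ketenimine with one hydrogen on N9. C8 bears no group of its own beyond these two neighbours. C1 and C8 stand two atoms apart along the chain, with N2 and C7 between them. The methyl group whose carbon is C4 passes from C1 to C8. C7-C8 drops to a single bond. New in the product are the methyl group on C8, a double bond from C7 to N2, a positive formal charge on N2, and a negative formal charge on C1, which now bears two methyl groups and N2. Gas phase, electronic energies, barriers from the minimum at the reactant end of the path; the geometries come from B3LYP-D3(BJ)/def2-SVP. -0.2 kcal/mol: by so much this step's barrier moves from M06-2X/def2-TZVP, 63.3 kcal/mol, to ωB97M-V/def2-TZVP, 63.1 kcal/mol. Among the 38 steps of its class computed alike the median move is +0.4 kcal/mol; between -1.2 kcal/mol and +1.5 kcal/mol lie eight of ten: this step lies inside that span. A small median move, +0.4 kcal/mol: the allowance is what to mind; for a next step computed alike expect the barrier at ωB97M-V/def2-TZVP within 1.6 kcal/mol of its barrier at M06-2X/def2-TZVP plus the class's median: the sum lay that near in eight of ten or more of the steps counted. Left as it stands, this step's 63.3 kcal/mol at M06-2X/def2-TZVP lies 0.2 kcal/mol from its barrier at ωB97M-V/def2-TZVP; once the median is added the distance is 0.6 kcal/mol (the sum: 63.7 kcal/mol): within the allowance; for this one step adding the median widens the miss. The 38 steps counted include this step.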